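`C=[C:1]([C:5](C)=O)/[C:2](N)=[CH:3]\C`

Study note on a ring of four reacting atoms at the saddle point, C1, C2, C3 and C5, which holds every bond change of this step: `C=[C:1]([C:5](C)=O)/[C:2](N)=[CH:3]\C>>C=[C:1]=[C:2](N)[CH:3](C)[C:5](C)=O`. This step is classed by the bonds that change in it: a carbon-carbon bond forms, a carbon-carbon bond breaks, a carbon-carbon single bond becomes a double bond and a carbon-carbon double bond becomes a single bond; the other members are steps that start from one molecule, taken from two public data sets and computed anew, that share this pattern. The sorting looks at the changing bonds and at which of them share an atom, at nothing beyond in the molecule; the members hold up to 10 non-hydrogen atoms.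

The reactant is an open-chain conjugated diene that carries an acetyl group. C1 is an inner carbon of the diene: it has a double bond to a methylene end, a single bond to C2, and a single bond to C5. C5 is the carbonyl carbon of the acetyl group, and it also bears a methyl group and a double-bonded oxygen. C2, the other inner carbon, bears an amino group and has a double bond to C3. C3, the outer end of that alkene, bears one hydrogen and a methyl group.

In the step, the C5-C1 bond breaks and the C5-C3 bond forms, handing the acetyl group from C1 to C3. C2-C1 rises to a double bond, and C2-C3 drops to a single bond. The product is an allene with the amino group on C2, and C3 is a saturated carbon bearing the acetyl group, a hydrogen and a methyl group.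

One level throughout, B3LYP-D3(BJ)/def2-SVP, gas phase, geometries and harmonic frequencies included; in this class one molecule passes through the saddle point; each barrier is taken from the minimum at the reactant end of the path. Zero-point energy is what a molecule's vibrations keep at absolute zero; a barrier takes in its change from starting point to saddle point. The electronic barrier of this step, 56.9 kcal/mol, becomes 55.3 kcal/mol with zero-point energy: the correction amounts to -1.6 kcal/mol. 812 steps of the class are counted: their median correction is -2.6 kcal/mol, and four of five run from -3.5 kcal/mol to -1.4 kcal/mol; this step's correction lies inside that range. For a further step of the class: its electronic barrier less 2.6 kcal/mol, margin 1.2 kcal/mol: enough in at least four of five counted steps. Here: 54.3 kcal/mol with the median correction, 55.3 kcal/mol by the calculation: 1.0 kcal/mol apart, inside the margin.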